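Which ends of these two molecules join when the azomethine ylide meets the alkyne, and how high is the barrier each way?

Good question, and we can begin with the drawings alone, before any energy comes in. Take the ylide, `C/[N+:9]([CH2-:2])=[CH:8]\C`. Its chain runs C2, N9, C8. C2 is a methylene end with two hydrogens and no carbon group, and it carries the formal negative charge. N9 stands in the middle with a methyl group and the formal positive charge. C8 is joined to N9 by a double bond and bears a methyl group and one hydrogen. Now the alkyne, `CC(C)[C:1]#[C:3]C`. The triple bond runs between C1 and C3; C1 bears a branched isopropyl group, and C3 bears a methyl group. The two ends of each partner differ in the groups they bear, so two pairings are open.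

Here is the first pairing, called path 2: `C/[N+:9]([CH2-:2])=[CH:8]\C.CC(C)[C:1]#[C:3]C>>CC(C)[C:1]1=[C:3](C)[CH2:2][N:9](C)[C@H:8]1C`. The new bonds are C8-C1 and C2-C3. The methyl-bearing end of the ylide meets the isopropyl-bearing end of the alkyne, and the methylene end meets the methyl-bearing carbon. The second pairing, called path 1, is this: `C/[N+:9]([CH2-:2])=[CH:8]\C.CC(C)[C:1]#[C:3]C>>CC(C)[C:1]1=[C:3](C)[C@@H:8](C)[N:9](C)[CH2:2]1`. Here the new bonds are C8-C3 and C2-C1, with the partners swapped. On each path two bonds form, C8-N9 drops to a single bond, and C1-C3 becomes the double bond of the new ring. At each transition state the reacting atoms form a ring of five atoms.

What would one guess from the drawings? The forecaster reasoned that neither end of the alkyne would stand out electronically. It reasoned that any difference would have to come from the groups on the bonding atoms. The forecaster thought that path 2 would force the methyl group on C8 and the isopropyl group on C1 into contact. The forecaster judged that this contact would cost energy, and that path 1 would spare some of it. The forecaster expected that path 1 would have the lower barrier.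

Here the level is ωB97M-V/def2-TZVP//B3LYP-D3(BJ)/def2-SVP in the gas phase, energies are told in electronic energy and a barrier is measured from the separated molecules, save where something else is named. The blind forecast that path 1 would have the lower barrier does not hold: the barrier in electronic energy above the separated molecules at ωB97M-V/def2-TZVP//B3LYP-D3(BJ)/def2-SVP in the gas phase on path 2, 0.9 kcal/mol, and that on path 1, 0.8 kcal/mol, are about the same.

Then the gap itself. The barrier in electronic energy above the separated molecules at ωB97M-V/def2-TZVP//B3LYP-D3(BJ)/def2-SVP in the gas phase of path 1 and that of path 2 lie 0.1 kcal/mol apart, which counts as about the same. Path 1 and path 2 lie too close to name a winner.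

Now look inside the transition states, one path at a time. Bond orders are Wiberg bond orders in the IAO basis and charges are IAO charges, at B3LYP-D3(BJ)/def2-SVP. Begin with path 2 and its two new bonds. C8-C1 has covered 17% of the way to its product bond order at the transition state of path 2, and C2-C3 has covered 19% of the way to its product bond order. At the transition state of path 2, C2-C3 and C8-C1 are about equally far along. Path 1 comes next, with its own pair of new bonds. C8-C3 has covered 17% of the way to its product bond order at the transition state of path 1, and C2-C1 has covered 19% of the way to its product bond order. At the transition state of path 1, C2-C1 and C8-C3 are about equally far along. Where do these structures stand along the whole reaction? The transition state is early in both paths.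

Now the charges, starting with the two ends of the ylide. The two paths are about the same in the charge on C8 and the charge on C2, all at the transition state. The alkyne carbons remain to be read. Path 2 shows C1 with a charge of -0.12 e at the transition state of path 2 and C3 with a charge of -0.08 e. Path 1 shows C3 with a charge of -0.10 e at the transition state of path 1 and C1 with a charge of -0.09 e.

What of the products? Each is a five-membered ring holding N9, and the two differ in whether C8 is bonded to C1 or to C3. For the whole change, the reaction energy in electronic energy between the separate, relaxed molecules of the two sides at ωB97M-V/def2-TZVP//B3LYP-D3(BJ)/def2-SVP in the gas phase on path 2, -87.3 kcal/mol, is higher than that on path 1, -89.6 kcal/mol.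

And the same two barriers at the level of the geometries? The barrier in electronic energy above the separated molecules at B3LYP-D3(BJ)/def2-SVP in the gas phase on path 2, -1.3 kcal/mol, and that on path 1, -1.5 kcal/mol, are about the same.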